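`CCC[C:6]1=[C:7](OC)[CH2:2][O:1][C:9](=O)[CH2:3]1`

Two bonds have to break, C3-C9 and C2-O1, in this reaction: `CCC[C:6]1=[C:7](OC)[CH2:2][O:1][C:9](=O)[CH2:3]1>>CCC[C:6]([C:7](OC)=[CH2:2])=[CH2:3].O=[C:9]=[O:1]`. As drawn, from left to right, this step is a retro-hetero-Diels-Alder loss of carbon dioxide from a 3,6-dihydro-2-pyranone to a diene.

The left side is one molecule, a six-membered cyclic ester. Its ring runs through O1, the carbonyl carbon C9, the methylene carbon C3, the alkene carbons C6 and C7, and the methylene carbon C2, which closes back onto O1. C6 carries a propyl chain and C7 carries a methoxy group. C9 carries the carbonyl oxygen, and this oxygen lies outside the ring.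

The right side has two separate molecules. One is the open-chain diene `[CH2:3]=[C:6](CCC)[C:7](=[CH2:2])OC`, with C2 and C3 as its two methylene ends and C6 and C7 as its two inner carbons. The other is carbon dioxide, `O=[C:9]=[O:1]`, which takes C9, O1 and the carbonyl oxygen out of the ring.

The remaining changes are in the bonds between atoms that stay joined. C3-C6 rises to a double bond. C7-C2 rises to a double bond as well. C6-C7 drops to a single bond. O1-C9 rises to a double bond, and C9 ends up with two double bonds to oxygen.

Electronic energies in the gas phase are used throughout; the geometries come from B3LYP-D3(BJ)/def2-SVP and stay the same at both levels; each reaction energy is taken between the separate, relaxed molecules of the two sides. At B3LYP/def2-SVP this step's reaction energy is -5.4 kcal/mol; at B3LYP-D3(BJ)/def2-SVP it is -1.2 kcal/mol: the reaction energy shifts by +4.2 kcal/mol. Over 492 counted steps of this class, shifts run from +3.6 kcal/mol to +5.9 kcal/mol in eight cases of ten, with a median of +4.3 kcal/mol; this step is among those counted and lies inside that span. As to a further step of the class, its reaction energy at B3LYP/def2-SVP plus 4.3 kcal/mol stands for the one at B3LYP-D3(BJ)/def2-SVP; 1.6 kcal/mol is the margin (how far that span reaches from its median); the margin tells how well the one level can stand in for the other in this class, not how accurate either is. For this step the rule yields -5.4 kcal/mol plus 4.3 kcal/mol, that is -1.1 kcal/mol; the calculation at B3LYP-D3(BJ)/def2-SVP has -1.2 kcal/mol, 0.1 kcal/mol away, inside the margin.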